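The chloro member: `Cl[C:4]([CH:1]=[C:9]=[O:3])=[O:8].C1COC([CH:10]=[O:6])O1>>Cl[C:4]1=[CH:1][C:9](=[O:3])[O:6][C@@H:10](C2OCCO2)[O:8]1`. The isopropoxy member: `CC(C)O[C:4](=[O:8])[CH:1]=[C:9]=[O:3].C1COC([CH:10]=[O:6])O1>>CC(C)O[C:4]1=[CH:1][C:9](=[O:3])[O:6][C@@H:10](C2OCCO2)[O:8]1`. Taken from left to right as drawn, the one reaction is a [4+2] cycloaddition of an alpha-oxoketene with a carbonyl compound to a 1,3-dioxin-4-one and so is the other.

Same in both: the aldehyde partner, one molecule with a five-membered ring of two oxygens and three carbons attached to its carbonyl carbon. That carbonyl carbon is C10, and its oxygen is O6. The other partner in each member holds the chain O3, C9, C1, C4, O8: C9 is the ketene carbon, double-bonded to O3 and to C1, and C4 is a carbonyl carbon carrying O8. On the right-hand side of each member the two partners have become one molecule, with a new six-membered ring holding two oxygens. Going round that ring, the atoms are O8, C10, O6, C9, C1, C4, and O3 stands outside it on C9. New on the right: O8-C10 forms and C9-O6 forms. Gone are three double bonds: O8-C4 drops to a single bond, C1-C9 drops to a single bond and C10-O6 drops to a single bond. C4-C1 rises to a double bond. The one group that changes sits on C4: chlorine in the chloro member, and an isopropoxy group, bound through its oxygen, in the isopropoxy member. On the left-hand side C4 is the carbonyl carbon bearing that group, and on the right-hand side it is the ring carbon bearing it. So the group stands on an atom whose bonds change, on both sides. From C4, O8 is the neighbouring atom and carries the new O8-C10 bond; C9, at one end of the new C9-O6 bond, lies two bonds off, through C1.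

The level B3LYP-D3(BJ)/def2-SVP and electronic energy are common to the four reaction energies; the structures of reactants and products were optimised once, in the gas phase, and both media use them; either member's reaction energy is a difference between the separate, relaxed molecules of the two sides: right-hand side less left-hand side; a difference of 1.0 kcal/mol or less is too close to call; above that, the lower reaction energy is the more negative or less positive one. The chloro member has a reaction energy of -25.3 kcal/mol in the gas phase, the isopropoxy member one of -26.4 kcal/mol; the two differ by 1.1 kcal/mol, with the isopropoxy member the lower. For the reaction energy in a conductor-like polarizable continuum model of acetonitrile the calculation returns -22.8 kcal/mol for the chloro member and -24.9 kcal/mol for the isopropoxy member: a difference of 2.1 kcal/mol, and the isopropoxy member lies lower. Run the isopropoxy member's reaction forwards and the chloro member's backwards, on paper: the energy of that exchange is the isopropoxy member's reaction energy less the chloro member's. The step from the gas phase to the conductor-like model of acetonitrile changes the reaction energy of the chloro member by +2.5 kcal/mol and that of the isopropoxy member by +1.5 kcal/mol: the difference goes from -1.1 kcal/mol to -2.1 kcal/mol, a change of 1.0 kcal/mol. For 824 pairs from 468 reactions of the class, this change of medium shifts a reaction energy by 1.7 kcal/mol and the difference within a pair by 0.5 kcal/mol, median sizes; in eight pairs out of ten the difference changes by at most 1.1 kcal/mol; of 551 pairs with a lower member in the gas phase, that member is still the lower in the conductor-like model of acetonitrile in 502, the other one in 1, and the call is too close in 48; that count includes this pair. For a pair of the class that was not counted, the difference in the gas phase serves as the estimate in the conductor-like model of acetonitrile, to within 1.1 kcal/mol eight times out of ten; the ranking is kept in 502 of 551 ranked pairs; the 0.5 kcal/mol of a difference compares with 1.7 kcal/mol for a reaction energy on its own: at least double; the 1.1 kcal/mol reflects how the differences scatter, not how accurate the continuum model is. This pair's own difference changes by 1.0 kcal/mol between the two settings, within the rule's 1.1 kcal/mol; and the isopropoxy member keeps the lower reaction energy from the gas phase to the conductor-like model of acetonitrile.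

How often such an estimate holds was counted on some computed cases of the class; for further cases it may hold less often.

On the same geometries the more reliable ωB97M-V/def2-TZVP gives gas-phase reaction energies of -25.4 kcal/mol for the chloro member and -22.8 kcal/mol for the isopropoxy member. By those values the chloro member has the lower reaction energy, the reverse of the order found above. In acetonitrile, by the same solvent shifts as above, they become -22.9 kcal/mol for the chloro member and -21.3 kcal/mol for the isopropoxy member, so there the chloro member has the lower reaction energy, the reverse of the order found above.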